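What does exchanging one aryl group do to the step `CC(=O)c1ccc([C-:5]([CH:6]=[CH2:2])[N+:1](C)=[CH2:8])cc1>>CC(=O)c1ccc([C:5]2=[CH:6][CH2:2][CH2:8][N:1]2C)cc1`, set beside the step `C[N+:1]([C-:5](c1ccccc1F)[CH:6]=[CH2:2])=[CH2:8]>>C[N:1]1[C:5](c2ccccc2F)=[CH:6][CH2:2][CH2:8]1`?

The single change is the group on C5: 4-acetylphenyl in `[CH2:2]=[CH:6][C-:5](c1ccc(C(C)=O)cc1)[N+:1](=[CH2:8])C`, 2-fluorophenyl in `[CH2:2]=[CH:6][C-:5](c1ccccc1F)[N+:1](=[CH2:8])C`. In the 4-acetylphenyl group the acetyl group stands opposite the ring carbon bonded to C5. In the 2-fluorophenyl group the fluorine stands on the ring carbon next to that one. All else is shared. C5 is bonded to N1 and to C6, N1 carries a methyl group and the methylene end C8, and C6 carries the methylene end C2. C8-C2 forms as the new bond. C5-C6 rises to a double bond. C6-C2 drops to a single bond, and N1-C8 drops to a single bond. The drawn product is a five-membered ring with one nitrogen. The changed group thus sits on an atom with a bond that changes order, two bonds away from each end of the new bond.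

How high is the barrier in each member, and does the exchange touch it? The level is ωB97M-V/def2-TZVP//B3LYP-D3(BJ)/def2-SVP in the gas phase and the energies are given in electronic energy, unless something else is named; a barrier is counted from the reactant at its lowest located minimum. For the exchange on C5, going from the 2-fluorophenyl member to the 4-acetylphenyl member lowers the barrier in electronic energy above the reactant at its lowest located minimum at ωB97M-V/def2-TZVP//B3LYP-D3(BJ)/def2-SVP in the gas phase by 1.3 kcal/mol, from 10.6 kcal/mol to 9.3 kcal/mol.

Turning to the transition states, what charge sits on each end of the new bond C8-C2? Bond orders are Wiberg bond orders in the IAO basis and charges are IAO charges, at B3LYP-D3(BJ)/def2-SVP. The two members are about the same in the charge on C8 and the charge on C2, all at the transition state.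

Where on the path does each saddle point stand? In the calculation, the transition state is early in both members.

Where does the step end, with the ring closed? On that question, the reaction energy in electronic energy between the separate, relaxed molecules of the two sides at ωB97M-V/def2-TZVP//B3LYP-D3(BJ)/def2-SVP in the gas phase for the 2-fluorophenyl member, -44.7 kcal/mol, is higher than that for the 4-acetylphenyl member, -45.9 kcal/mol.

Last comes a second look at the two barriers: the barrier in electronic energy above the reactant at its lowest located minimum at B3LYP-D3(BJ)/def2-SVP in the gas phase for the 2-fluorophenyl member, 12.0 kcal/mol, and that for the 4-acetylphenyl member, 11.2 kcal/mol, are about the same.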